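How high is the barrier of `C[C:4]1=[CH:8]C[CH:6]=[CH:2]1.C1COC([CH:3]=[O:5])O1>>C[C:4]1=[CH:2][C@H:6]2C[C@@H:8]1[O:5][C@@H:3]2C1OCCO1`, and what does that number look like at different levels of theory?

Start with the bonds that have to be made and broken. Two bonds form: C6-C3 and C8-O5. C3 is the aldehyde carbon and O5 its oxygen, while C6 and C8 are the two ring carbons that stand on either side of the ring's methylene carbon. As for breaking, the drawing loses no bond outright. C3-O5 drops to a single bond. In the ring, C6-C2 drops to a single bond, C4-C8 drops to a single bond, and C2-C4 rises to a double bond. C4 carries the methyl group throughout, and C3 keeps its five-membered ring with two oxygens.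

The step drawn here, read from left to right, is a hetero-Diels-Alder reaction of a diene with a heterodienophile.

In the product, C6 and C8 are joined in three ways: through C3 and O5, through C2 and C4, and through the methylene carbon. At the saddle point the reacting atoms form a ring of six atoms, and the shape is exo. That saddle point and the minima on both sides were optimised at B3LYP-D3(BJ)/def2-SVP. Each of the five other levels is a single point on those geometries.

The drawing leaves three things open. How high is the barrier at the level of the optimisation? What does each single point give? And how far does each one stand from the optimisation's own number?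

Here the level is B3LYP-D3(BJ)/def2-SVP in the gas phase, energies are told in electronic energy and a barrier is measured from the separated molecules, save where something else is named. The optimisation itself yields a 10.1 kcal/mol barrier above the separated molecules, in electronic energy at B3LYP-D3(BJ)/def2-SVP in the gas phase. The first single point carries a 17.2 kcal/mol barrier above the separated molecules, in electronic energy at B3LYP/6-31G(d)//B3LYP-D3(BJ)/def2-SVP in the gas phase. The second has a 14.6 kcal/mol barrier above the separated molecules, in electronic energy at M06-2X/6-311+G(d,p)//B3LYP-D3(BJ)/def2-SVP in the gas phase. Then comes a pair that shares a name and differs in basis set, with a 12.9 kcal/mol barrier above the separated molecules, in electronic energy at ωB97X-D/def2-SVP//B3LYP-D3(BJ)/def2-SVP in the gas phase for the third single point. The fourth has a 15.4 kcal/mol barrier above the separated molecules, in electronic energy at ωB97X-D/6-311+G(d,p)//B3LYP-D3(BJ)/def2-SVP in the gas phase. The fifth carries a 15.3 kcal/mol barrier above the separated molecules, in electronic energy at ωB97M-V/def2-TZVP//B3LYP-D3(BJ)/def2-SVP in the gas phase.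

Now the other end of the step: what separates the product from the two starting molecules? The optimisation yields a -16.6 kcal/mol reaction energy between the separate, relaxed molecules of the two sides, in electronic energy at B3LYP-D3(BJ)/def2-SVP in the gas phase. The first single point has a -9.3 kcal/mol reaction energy between the separate, relaxed molecules of the two sides, in electronic energy at B3LYP/6-31G(d)//B3LYP-D3(BJ)/def2-SVP in the gas phase. The second carries a -18.0 kcal/mol reaction energy between the separate, relaxed molecules of the two sides, in electronic energy at M06-2X/6-311+G(d,p)//B3LYP-D3(BJ)/def2-SVP in the gas phase. For the third, the calculation arrives at a -21.4 kcal/mol reaction energy between the separate, relaxed molecules of the two sides, in electronic energy at ωB97X-D/def2-SVP//B3LYP-D3(BJ)/def2-SVP in the gas phase. The fourth has a -16.1 kcal/mol reaction energy between the separate, relaxed molecules of the two sides, in electronic energy at ωB97X-D/6-311+G(d,p)//B3LYP-D3(BJ)/def2-SVP in the gas phase. The fifth carries a -17.6 kcal/mol reaction energy between the separate, relaxed molecules of the two sides, in electronic energy at ωB97M-V/def2-TZVP//B3LYP-D3(BJ)/def2-SVP in the gas phase.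

That leaves your question of how far apart the barriers stand, so take the single points again in the same order. For the first, set against B3LYP-D3(BJ)/def2-SVP, B3LYP/6-31G(d)//B3LYP-D3(BJ)/def2-SVP raises the barrier, counted from the separated molecules, by 7.1 kcal/mol; both barriers are in electronic energy in the gas phase. For the second, set against B3LYP-D3(BJ)/def2-SVP, M06-2X/6-311+G(d,p)//B3LYP-D3(BJ)/def2-SVP raises the barrier, counted from the separated molecules, by 4.5 kcal/mol; both barriers are in electronic energy in the gas phase. For the third, set against B3LYP-D3(BJ)/def2-SVP, ωB97X-D/def2-SVP//B3LYP-D3(BJ)/def2-SVP raises the barrier, counted from the separated molecules, by 2.8 kcal/mol; both barriers are in electronic energy in the gas phase. For the fourth, set against B3LYP-D3(BJ)/def2-SVP, ωB97X-D/6-311+G(d,p)//B3LYP-D3(BJ)/def2-SVP raises the barrier, counted from the separated molecules, by 5.3 kcal/mol; both barriers are in electronic energy in the gas phase. For the fifth, set against B3LYP-D3(BJ)/def2-SVP, ωB97M-V/def2-TZVP//B3LYP-D3(BJ)/def2-SVP raises the barrier, counted from the separated molecules, by 5.2 kcal/mol; both barriers are in electronic energy in the gas phase.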